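`C=C[C:1]#[N+:2][O-:7].COc1ccc(S(=O)(=O)[C:3]#[N:6])cc1`

The ring in which the bonds change holds five atoms: C1, N2 and O7 from one molecule, C3 and N6 from the other. The step as drawn runs `C=C[C:1]#[N+:2][O-:7].COc1ccc(S(=O)(=O)[C:3]#[N:6])cc1>>C=C[c:1]1[n:2][o:7][c:3](S(=O)(=O)c2ccc(OC)cc2)[n:6]1`.

The step drawn here, read from left to right, is a 1,3-dipolar cycloaddition of a nitrile oxide to a cyano group.

Partner A is `C=C[C:1]#[N+:2][O-:7]`, which bears C1, N2 and O7, and partner B is `COc1ccc(S(=O)(=O)[C:3]#[N:6])cc1`, which bears C3 and N6.

What has to happen in this ring? The drawing joins C1 to N6 and O7 to C3, so C1-N6 forms, O7-C3 forms and the ring closes. No bond is drawn as breaking. In partner A, N2 carries a formal positive charge and O7 a formal negative one, and C1 bears a vinyl group. In partner B, C3 bears a sulfonyl group, whose sulfur holds a benzene ring with a methoxy group at the opposite corner.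

How close have the new partners come at the saddle point? The optimised structure has 2.08 Å for C1-N6 and 2.16 Å for O7-C3 at the transition state. The finished ring has C1-N6 at 1.39 Å at the product end of the path and O7-C3 at 1.34 Å.

How far has each new bond come, and does one of them have the greater share of the change? The charges are IAO charges and the bond orders are of Wiberg's kind, in the IAO basis, at B3LYP-D3(BJ)/def2-SVP. C1-N6 stands at 24% of its change in bond order at the transition state, and O7-C3 stands at 20% of its change in bond order. C1-N6 and O7-C3 are about equally far along at the transition state, with a synchronicity of 0.91 at the transition state. The transition state is early, and the path runs in one stage.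

What of the three ring bonds that the partners bring with them? The saddle point carries a bond order of 2.08 for C1-N2 at the transition state, a bond order of 2.60 for N6-C3 and a bond order of 1.35 for N2-O7.

Which partner gives electrons as the two molecules meet? Partner A has given up 0.05 e of charge at the transition state, and partner B has taken up 0.05 e of charge at the transition state.

How high is the climb to this structure, and where does the step end? The setting, unless another is named: electronic energy, ωB97M-V/def2-TZVP//B3LYP-D3(BJ)/def2-SVP, the gas phase, with a barrier measured from the complex of the two partners. The calculation arrives at a barrier that comes to 16.0 kcal/mol above the complex of the two partners, in electronic energy at ωB97M-V/def2-TZVP//B3LYP-D3(BJ)/def2-SVP in the gas phase. The path closes with a reaction energy that comes to -55.6 kcal/mol between the minima at the two ends of the path, in electronic energy at ωB97M-V/def2-TZVP//B3LYP-D3(BJ)/def2-SVP in the gas phase.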